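What sits on or next to the reacting atoms? In `C[C:8]1=[CH:5]C[CH:1]=[CH:2]1` the five-membered ring carries a methyl group on C8, and C8 is bonded to C5, one of the two carbons that must take a new bond; C1 is the other. In `C[C:6]#[C:3]C#N` you find a methyl group on C6 and a cyano group on C3, the two carbons of the triple bond. Written out, the step is `C[C:8]1=[CH:5]C[CH:1]=[CH:2]1.C[C:6]#[C:3]C#N>>C[C:8]1=[CH:2][C@H:1]2C[C@@H:5]1[C:6](C)=[C:3]2C#N`. As drawn, from left to right, this step is a Diels-Alder reaction with an alkyne as the dienophile. Two bonds form, C5-C6 and C1-C3, and C8-C2 rises to a double bond, while C1-C2 and C5-C8 drop to single bonds and C3-C6 drops from a triple to a double bond.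

How hard should this be? The forecaster reasoned that the cyano group would lower the empty orbital of the alkyne and make its interaction with the ring effective. The methyl group on C6 should work against that. The forecaster thought the methyl group on C8 would help electronically. The forecaster assumed no conformational penalty for a ring locked in the reactive shape. And the energy of the whole step? The forecaster reasoned that trading two pi bonds for two new sigma bonds would release energy, and that the bicyclic framework would take some of that back. It thought the cyano group would neither gain nor lose much.

Now to the calculation. Unless something else is named, an energy here is an electronic energy at ωB97M-V/def2-TZVP on geometries from B3LYP-D3(BJ)/def2-SVP in the gas phase and a barrier is counted from the separated molecules. For the saddle point, the calculation finds an 18.3 kcal/mol barrier at ωB97M-V/def2-TZVP//B3LYP-D3(BJ)/def2-SVP in the gas phase, in electronic energy, above the separated molecules. The blind forecast of 17.0 kcal/mol for the barrier in electronic energy above the separated molecules at ωB97M-V/def2-TZVP//B3LYP-D3(BJ)/def2-SVP in the gas phase came out 1.3 kcal/mol too low, which counts as a hit.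

But which barrier do you mean? Add zero-point energy and you arrive at a 19.7 kcal/mol barrier at ωB97M-V/def2-TZVP//B3LYP-D3(BJ)/def2-SVP in the gas phase, in electronic energy with zero-point energy, above the separated molecules. Enthalpy gives a 19.2 kcal/mol barrier at ωB97M-V/def2-TZVP//B3LYP-D3(BJ)/def2-SVP in the gas phase, in enthalpy, above the separated molecules. Next comes free energy, with a 31.0 kcal/mol barrier at ωB97M-V/def2-TZVP//B3LYP-D3(BJ)/def2-SVP in the gas phase, in free energy (harmonic, 1 atm), above the separated molecules. Change the standard state and you have a 29.2 kcal/mol barrier at ωB97M-V/def2-TZVP//B3LYP-D3(BJ)/def2-SVP in the gas phase, in free energy (harmonic, 1 M), above the separated molecules. The treatment of low modes after Grimme places each vibration's entropy between that of a harmonic oscillator and that of a free rotor, closer to the rotor the softer the vibration, while zero-point energy and enthalpy stay harmonic. With it you get a 31.7 kcal/mol barrier at ωB97M-V/def2-TZVP//B3LYP-D3(BJ)/def2-SVP in the gas phase, in free energy (low modes after Grimme, 1 atm), above the separated molecules. The other standard state gives a 29.8 kcal/mol barrier at ωB97M-V/def2-TZVP//B3LYP-D3(BJ)/def2-SVP in the gas phase, in free energy (low modes after Grimme, 1 M), above the separated molecules.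

What do other levels give on the same structures? On the geometries optimised at B3LYP-D3(BJ)/def2-SVP, the saddle point's and those of the minima on both sides, the barrier in electronic energy above the separated molecules in the gas phase comes to 13.3 kcal/mol at B3LYP-D3(BJ)/def2-SVP, 16.9 kcal/mol at M06-2X/6-311+G(d,p), 15.7 kcal/mol at M06-2X/6-31G(d) and 18.3 kcal/mol at ωB97M-V/def2-TZVP. How far does each of these sit from the geometry's own level? From B3LYP-D3(BJ)/def2-SVP to M06-2X/6-311+G(d,p)//B3LYP-D3(BJ)/def2-SVP the barrier, counted from the separated molecules, rises by 3.6 kcal/mol; both barriers are in electronic energy in the gas phase. Likewise, from B3LYP-D3(BJ)/def2-SVP to M06-2X/6-31G(d)//B3LYP-D3(BJ)/def2-SVP the barrier, counted from the separated molecules, rises by 2.4 kcal/mol; both barriers are in electronic energy in the gas phase.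

Last comes the medium. Going from the gas phase to a conductor-like polarizable continuum model of acetonitrile at B3LYP-D3(BJ)/def2-SVP, in electronic energy, moves the barrier, counted from the separated molecules, by 0.7 kcal/mol: the two values count as about the same. Going from the gas phase to the SMD (solvation model based on density) continuum model of acetonitrile at B3LYP-D3(BJ)/def2-SVP, in electronic energy, moves the barrier, counted from the separated molecules, by 0.1 kcal/mol: the two values count as about the same. Going from the gas phase to a conductor-like polarizable continuum model of toluene at B3LYP-D3(BJ)/def2-SVP, in electronic energy, moves the barrier, counted from the separated molecules, by 0.3 kcal/mol: the two values count as about the same.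

Where does the step lead? The path shows a -34.5 kcal/mol reaction energy at ωB97M-V/def2-TZVP//B3LYP-D3(BJ)/def2-SVP in the gas phase, in electronic energy, between the minima at the two ends of the path. The geometry's own level offers a -31.1 kcal/mol reaction energy at B3LYP-D3(BJ)/def2-SVP in the gas phase, in electronic energy, between the minima at the two ends of the path. The relaxed molecules give a -38.8 kcal/mol reaction energy at ωB97M-V/def2-TZVP//B3LYP-D3(BJ)/def2-SVP in the gas phase, in electronic energy, between the separate, relaxed molecules of the two sides. The blind forecast of -42.0 kcal/mol for the reaction energy in electronic energy between the separate, relaxed molecules of the two sides at ωB97M-V/def2-TZVP//B3LYP-D3(BJ)/def2-SVP in the gas phase came out 3.2 kcal/mol too low.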